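`CC(=O)[C:1]#[N+:4][O-:9].CC(=O)[C:2](C)=[CH2:3]`

An acetyl group sits directly on C1 of the nitrile oxide `CC(=O)[C:1]#[N+:4][O-:9]`, and C1 has no other substituent beyond its link to N4. In the other partner, `[CH2:3]=[C:2](C)C(C)=O`, C2 bears an acetyl group and a methyl group, whereas C3 is a methylene end with two hydrogens. The reaction as drawn is `CC(=O)[C:1]#[N+:4][O-:9].CC(=O)[C:2](C)=[CH2:3]>>CC(=O)[C:1]1=[N:4][O:9][C@:2](C)(C(C)=O)[CH2:3]1`. The step drawn here, read from left to right, is a 1,3-dipolar cycloaddition of a nitrile oxide to an alkene. The nitrile oxide offers a three-atom unit, with N4 between C1 and O9: C1 is joined to N4 by a triple bond, N4 is joined to O9 by a single bond, N4 carries a positive formal charge, and O9 carries a negative one. The two ends of this unit are C1 and O9. The alkene offers a two-atom unit, the double bond C3-C2. Each molecule holds a carbonyl group in its acetyl substituent; these carbonyl groups and the methyl group on C2 are drawn unchanged in the product. Two bonds form: the new bond C1-C3 joins the carbon end of the nitrile oxide to the methylene end of the alkene, and the new bond O9-C2 joins the oxygen end to the alkene carbon that bears the substituents. No bond breaks as drawn. C1-N4 drops to a double bond, and C3-C2 drops to a single bond. The product holds a new ring of five members, C1, N4, O9, C2 and C3, and N4 and O9 carry no formal charge in it. C1 now bears the acetyl group and the ring double bond to N4, C3 is a ring methylene, and C2 is a stereocentre bearing O9, C3, the methyl group and the acetyl group.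

Electronic energies in the gas phase, barriers from the separated molecules; both levels on geometries from B3LYP-D3(BJ)/def2-SVP. This step's barrier reads 12.5 kcal/mol at B3LYP/def2-SVP and 4.9 kcal/mol at B3LYP-D3(BJ)/def2-SVP, a move by -7.6 kcal/mol. For that change the class's median is -7.7 kcal/mol over 1,453 steps computed alike; eight of ten lie between -9.1 kcal/mol and -6.3 kcal/mol; this step lies inside that span. The barrier at B3LYP/def2-SVP with the class's median added came within 1.4 kcal/mol of the barrier at B3LYP-D3(BJ)/def2-SVP in eight of ten or more of these steps: allow for as much on a next step of the class. Held against this step: the sum, 4.8 kcal/mol, lies 0.1 kcal/mol from the barrier at B3LYP-D3(BJ)/def2-SVP, 4.9 kcal/mol: inside the allowance.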